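In `FC(F)(F)O[C:2](/[CH:3]=[CH:4]\[CH:7]=[CH2:8])=[CH:10]/[CH:9]=[CH2:1]>>FC(F)(F)O[C:2]1=[CH:3]/[CH:4]=[CH:7]\[CH2:8][CH2:1]/[CH:9]=[CH:10]\1`, the two ends of the chain, C1 and C8, are methylene ends, and their neighbours, C9 and C7, each carry one hydrogen. The eight carbons run in the order C1, C9, C10, C2, C3, C4, C7, C8. The one substituent, a trifluoromethoxy group, stands through its oxygen on C2, the fourth carbon counted from C1 and the fifth counted from C8. The new bond is C8-C1. The product is a ring of eight carbons that keeps the trifluoromethoxy group on C2. As drawn, C8-C7, C4-C3, C2-C10 and C9-C1 each drop to a single bond, while C7-C4, C3-C2 and C10-C9 each rise to a double bond.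

The step drawn here, read from left to right, is an 8 pi electrocyclic ring closure of an octatetraene. The barrier is counted from the lowest conformer of the tetraene; the reactant end of the computed path is a coiled form of the chain that lies above that conformer, so a height counted from that end is smaller and is not the barrier of the reaction.

The saddle point and the minima on both sides were optimised at B3LYP-D3(BJ)/def2-SVP in the gas phase. The levels M06-2X/6-31G(d) and M06-2X/def2-TZVP enter as single points on those structures. Two questions concern this one saddle point. What does each change of level do to the barrier? How high is that barrier at each level?

From here on, energies are given in electronic energy at B3LYP-D3(BJ)/def2-SVP in the gas phase and a barrier is counted from the reactant at its lowest located minimum, unless something else is named. Take first one of the two single points: in electronic energy in the gas phase, the change from B3LYP-D3(BJ)/def2-SVP to M06-2X/6-31G(d)//B3LYP-D3(BJ)/def2-SVP raises the barrier, counted from the reactant at its lowest located minimum, by 1.3 kcal/mol. Now the other single point: in electronic energy in the gas phase, the change from B3LYP-D3(BJ)/def2-SVP to M06-2X/def2-TZVP//B3LYP-D3(BJ)/def2-SVP raises the barrier, counted from the reactant at its lowest located minimum, by 2.5 kcal/mol.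

With those shifts stated, the heights themselves can stand in the same order of levels: keeping the structures of the saddle point and of the minima on both sides as B3LYP-D3(BJ)/def2-SVP gave them, the barrier in electronic energy above the reactant at its lowest located minimum in the gas phase is 11.7 kcal/mol at B3LYP-D3(BJ)/def2-SVP, 13.0 kcal/mol at M06-2X/6-31G(d) and 14.2 kcal/mol at M06-2X/def2-TZVP.

What of the energy of the ring relative to the open chain? At the level of the geometries, ring closure carries a reaction energy that comes to -13.5 kcal/mol in electronic energy between the reactant and the product, each at its lowest located minimum at B3LYP-D3(BJ)/def2-SVP in the gas phase. The single point with the split-valence basis set yields a reaction energy that comes to -17.9 kcal/mol in electronic energy between the reactant and the product, each at its lowest located minimum at M06-2X/6-31G(d)//B3LYP-D3(BJ)/def2-SVP in the gas phase. The remaining single point yields a reaction energy that comes to -15.4 kcal/mol in electronic energy between the reactant and the product, each at its lowest located minimum at M06-2X/def2-TZVP//B3LYP-D3(BJ)/def2-SVP in the gas phase.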